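A cyano group and a furan ring sit next to the reacting atoms in `N#C[C:6]1=[C:3](c2ccoc2)[C@@H:4]2O[C@H:5]1[CH:1]=[CH:7]2>>N#C[c:6]1[c:3](-c2ccoc2)[cH:4]o[cH:5]1.[CH:7]#[CH:1]`. The step drawn here, read from left to right, is a retro-Diels-Alder loss of an alkyne from a 7-oxanorbornadiene to a furan.

In the bicyclic reactant, C4 and C5 are the bridgehead carbons; each bears one hydrogen, and the ring oxygen links them. One two-carbon bridge between them is the double bond C3-C6, with C3 bonded to C4 and C6 bonded to C5. The cyano group stands on C6. The furan ring stands on C3, attached through a ring carbon that has no bond to that ring's oxygen. The other two-carbon bridge is the double bond C1-C7, with C7 bonded to C4 and C1 bonded to C5; C1 and C7 each carry one hydrogen and no substituent. The product side holds two molecules. In `N#C[c:6]1[cH:5]o[cH:4][c:3]1-c1ccoc1`, the oxygen, C4, C3, C6 and C5 make up a new five-membered furan ring, with C4 and C5 as the two carbons bonded to its oxygen. The other molecule is acetylene, `[CH:7]#[CH:1]`, made of C1 and C7. Two bonds break, C4-C7 and C5-C1, and no bond arises between atoms that were unbonded in the reactant. C1-C7 rises to a triple bond. In the alternating drawing of the new ring, C4-C3 and C6-C5 rise to double bonds, and C3-C6 drops to a single bond.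

Reaction energies are differences between the separate, relaxed molecules of the two sides; the comparison is of electronic energies in the gas phase; both levels are run on one set of geometries, from B3LYP-D3(BJ)/def2-SVP. The reaction energy of this step is 14.4 kcal/mol at B3LYP/def2-SVP, 20.0 kcal/mol at B3LYP-D3(BJ)/def2-SVP: a shift of +5.6 kcal/mol. Among the 242 steps counted for this class, shifts run from +5.5 kcal/mol to +10.2 kcal/mol in eight cases of ten, with a median of +7.0 kcal/mol; this step, one of those counted, lies inside that span. Given a further step of the class, the class's rule gives that step's reaction energy at B3LYP-D3(BJ)/def2-SVP as the one at B3LYP/def2-SVP plus 7.0 kcal/mol; 3.2 kcal/mol is the margin (how far that span reaches from its median); the margin is on the shift between the two levels alone, not on how accurate either level is. This step by the rule: 14.4 kcal/mol plus 7.0 kcal/mol comes to 21.4 kcal/mol; the value computed at B3LYP-D3(BJ)/def2-SVP is 20.0 kcal/mol; the difference, 1.4 kcal/mol, is inside the margin.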